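`COC(OC)[C@@H:7]([C:5](C)=[O:8])[SiH:4](C)C`

A: C7 carries a hydrogen, a dimethoxymethyl group and Si4, and it is bonded to C5. Si4 bears two methyl groups and a hydrogen. C5 bears a methyl group and is double-bonded to O8.

B: And the step as drawn?

A: With its labels, it is `COC(OC)[C@@H:7]([C:5](C)=[O:8])[SiH:4](C)C>>COC(OC)/[CH:7]=[C:5](\C)[O:8][SiH:4](C)C`.

A: As drawn, from left to right, this step is a 1,3-shift of a silyl group from carbon to oxygen.

B: Which bonds does that touch?

A: Si4-O8 forms and Si4-C7 breaks. C7-C5 gains double-bond character, and C5-O8 drops to a single bond.

B: What would one expect from these structures alone, before any numbers?

A: The forecaster reasoned that silicon would readily expand its coordination. It pictured O8 approaching a pentacoordinate Si4 that stayed attached to C7. Si4-O8 was expected to lead, and the break of Si4-C7 was expected to come behind it. The electron pair left on C7 should then feed the new double bond to C5.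

B: And where should the transition state sit?

A: The forecaster argued that the strong silicon-oxygen bond would pull it toward the reactant side. The reorganisation of bonding at silicon should keep it from being very early. The forecaster judged it central.

B: How many events would that take?

A: The forecaster assumed a single concerted motion with one transition state and no intermediate. The forecaster guessed a figure for the barrier as well, and it reasoned that the dimethoxymethyl group on C7 would lower that barrier slightly.

B: Now the calculation. On what footing do its energies and bond orders stand?

A: Barriers are counted from the minimum at the reactant end of the path; unless something else is named they are given in electronic energy, in the gas phase, at B3LYP-D3(BJ)/def2-SVP. Bond orders are Wiberg bond orders in the IAO basis.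

B: Where do Si4-O8 and Si4-C7 stand on the way up?

A: 25% into the stretch of the path in which the bonds change, the electronic energy at B3LYP-D3(BJ)/def2-SVP in the gas phase stands at 21.0 kcal/mol above the minimum at the reactant end of the path; Si4-O8 is 2.24 Å long (bond order 0.18), Si4-C7 is 2.06 Å long (0.71).

B: Where does the transition state lie?

A: The transition state comes at 55% of the stretch of the path in which the bonds change. The blind forecast that the transition state would be central holds: judged by how far the bond changes have come at the transition state, 55% on average (under 40% early, over 60% late), the transition state is central; the per cent of the stretch says where it lies on the way, which is another measure.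

B: How high does the saddle point stand?

A: The calculation gives a barrier in electronic energy above the minimum at the reactant end of the path at ωB97M-V/def2-TZVP//B3LYP-D3(BJ)/def2-SVP in the gas phase that comes to 28.4 kcal/mol. For the path itself the figure is a barrier in electronic energy above the minimum at the reactant end of the path at B3LYP-D3(BJ)/def2-SVP in the gas phase that comes to 30.8 kcal/mol. The blind forecast of 31.0 kcal/mol for the barrier in electronic energy above the minimum at the reactant end of the path at B3LYP-D3(BJ)/def2-SVP in the gas phase lies 0.2 kcal/mol over the calculated value and counts as a hit.

B: And the sequence on Si4-O8 and Si4-C7?

A: Si4-O8 reaches half of its change at 51% of the stretch of the path in which the bonds change. Si4-C7 reaches half of its change at 54% of that stretch. The blind forecast that Si4-O8 would change before Si4-C7 along the path stays open: the calculation does not settle it.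

B: How many stages does the path have?

A: The forecast that the path would run in one stage holds: the path has a single stage.

B: What do Si4-O8 and Si4-C7 look like past the saddle point?

A: 98% into the stretch of the path in which the bonds change, the electronic energy at B3LYP-D3(BJ)/def2-SVP in the gas phase stands at 13.7 kcal/mol above the minimum at the reactant end of the path; Si4-O8 is 1.75 Å long (bond order 0.72), Si4-C7 is 2.69 Å long (0.04). The point at 98% of that stretch is not the path's end: its energy stands 20.5 kcal/mol above the minimum at the product end of the path. The step has a reaction energy in electronic energy between the minima at the two ends of the path at B3LYP-D3(BJ)/def2-SVP in the gas phase that comes to -6.8 kcal/mol.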